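Which groups sit at the reacting atoms? In `O=C[C:6]([O:2][CH2:1][CH:4]=[CH2:5])=[CH2:9]` a formyl group sits on C6, and C6 also bears O2 and a double bond to C9; the product is `O=C[C:6](=[O:2])[CH2:9][CH2:5][CH:4]=[CH2:1]`. The step drawn here, read from left to right, is a Claisen-type [3,3]-sigmatropic rearrangement of an allyl vinyl or allyl aryl ether, sulfide or amine.

What is each molecule? The reactant is an ether: O2 links C6 to C1, the methylene carbon of an allyl group whose C4 bears one hydrogen and whose C5 is a methylene end. C9 is the methylene end of the other double bond. The product is a ketone at C6, with its carbonyl beside the formyl group and a chain of C9, C5, C4 and C1 ending in a double bond.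

Which bonds change? C9-C5 forms and O2-C1 breaks. C6-O2 rises to a double bond, and C1-C4 rises to a double bond. C9-C6 drops to a single bond, and C4-C5 drops to a single bond.

The geometries are those optimised in the gas phase, and a solvent model enters by single-point energies on them; barriers are heights above the reactant at its lowest located minimum; the level is B3LYP-D3(BJ)/def2-SVP throughout, and the kind of energy is electronic. This step's barrier is 26.4 kcal/mol in the gas phase and 24.9 kcal/mol in a conductor-like polarizable continuum model of acetonitrile; the shift with the change of medium is -1.5 kcal/mol. Across the 2,229 steps counted in this class, the shift of the barrier has -1.2 kcal/mol as its median and -2.1 kcal/mol to -0.2 kcal/mol as the span of eight in ten; this step belongs to those counted and lies within that span. As for a further step of this class, take 1.2 kcal/mol off the value in the gas phase, and the result estimates that step's barrier in the conductor-like model of acetonitrile; the margin on that is 1.0 kcal/mol, the span's greatest distance from the median; such a margin leaves the continuum model's own error aside; the margin of this class is larger than half of its median shift (1.0 kcal/mol against 1.2 kcal/mol): in eight of ten counted steps the barrier shifts the same way, by -2.1 kcal/mol at one end and -0.2 kcal/mol at the other. With this step's own numbers the rule reads 26.4 kcal/mol less 1.2 kcal/mol, or 25.2 kcal/mol; in the conductor-like model of acetonitrile the calculation finds 24.9 kcal/mol, a distance of 0.3 kcal/mol, inside the margin; with nothing taken off the gap would be 1.5 kcal/mol.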